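`CC[N+:5](=[CH2:8])[O-:7].Clc1cccc([C:1]#[N:3])c1`

The one place that changes in this series is the group on C1, the carbon of the cyano group. Four groups are tried there: 3-chlorophenyl, propyl, oxazol-2-yl and 3,5-difluorophenyl. Everything else stays put. The partner in every case is the same small nitrone, `C=[N+]([O-])CC`, with an ethyl group on nitrogen and a methylene end.

Written out for the 3-chlorophenyl member, the reaction is `CC[N+:5](=[CH2:8])[O-:7].Clc1cccc([C:1]#[N:3])c1>>CC[N:5]1[CH2:8][N:3]=[C:1](c2cccc(Cl)c2)[O:7]1`. Read it the way you read any cycloaddition on a scheme. The nitrone has a positive nitrogen, N5, carrying a negative oxygen, O7, on one side and the methylene carbon, C8, on the other. That three-atom unit reaches across the two atoms of the nitrile, C1 and N3. Two bonds form: C8-N3 and O7-C1. C8-N5 drops to a single bond, and the triple bond between C1 and N3 ends up as a double bond. The reacting atoms make a ring of five at the transition state: C1, N3, C8, N5 and O7.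

The product is a neutral ring of five atoms. Going round it, you pass O7, N5, C8, N3 and C1, and then come back to O7. The ethyl group stays on N5. The group under test stays on C1, now a ring carbon with a double bond to N3 and a single bond to O7.

What differs between the members is joined directly to C1, a reacting atom. Sorted as drawn, the four groups fall into three kinds. Propyl is an open chain of three carbons, attached through a methylene carbon. 3-chlorophenyl and 3,5-difluorophenyl are both benzene rings, and their halogens sit at meta positions: one chlorine on the one ring, two fluorines on the other. Oxazol-2-yl is a ring of five atoms with one oxygen and one nitrogen, attached through the ring carbon that lies between those two atoms.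

That leaves some plain questions. How high is the climb to the new ring for each group? Do the three kinds of group stay apart on that scale, or do they mix? What else changes from member to member?

Barriers are counted from the separated molecules; unless something else is named they are given in electronic energy, in the gas phase, at ωB97M-V/def2-TZVP//B3LYP-D3(BJ)/def2-SVP. Set side by side, the four members run in rising order of the barrier in electronic energy above the separated molecules at ωB97M-V/def2-TZVP//B3LYP-D3(BJ)/def2-SVP in the gas phase: the 3,5-difluorophenyl member, 10.5 kcal/mol, and the oxazol-2-yl member, 10.7 kcal/mol, and the 3-chlorophenyl member, 11.3 kcal/mol, about the same; the propyl member, 13.8 kcal/mol. Across the series the calculation finds a range of 3.3 kcal/mol between the lowest and the highest value of the barrier in electronic energy above the separated molecules at ωB97M-V/def2-TZVP//B3LYP-D3(BJ)/def2-SVP in the gas phase in the series.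

Now the energy on the far side of the climb. How much comes out when the ring has closed, group by group? For the chlorinated ring there is a reaction energy for the 3-chlorophenyl member of -29.6 kcal/mol in electronic energy between the separate, relaxed molecules of the two sides at ωB97M-V/def2-TZVP//B3LYP-D3(BJ)/def2-SVP in the gas phase. Next comes a reaction energy for the propyl member of -26.8 kcal/mol in electronic energy between the separate, relaxed molecules of the two sides at ωB97M-V/def2-TZVP//B3LYP-D3(BJ)/def2-SVP in the gas phase. The calculation then has a reaction energy for the oxazol-2-yl member of -31.1 kcal/mol in electronic energy between the separate, relaxed molecules of the two sides at ωB97M-V/def2-TZVP//B3LYP-D3(BJ)/def2-SVP in the gas phase. Beside these stands a reaction energy for the 3,5-difluorophenyl member of -30.4 kcal/mol in electronic energy between the separate, relaxed molecules of the two sides at ωB97M-V/def2-TZVP//B3LYP-D3(BJ)/def2-SVP in the gas phase.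

Then the geometry at the top of the climb. How long are the two new bonds there, group by group? The optimised structure with the chlorinated ring has C8-N3 at 2.04 Å and O7-C1 at 1.89 Å at the transition state of the 3-chlorophenyl member. The chain gives C8-N3 at 2.05 Å and O7-C1 at 1.90 Å at the transition state of the propyl member. With the oxygen and nitrogen ring in place there is C8-N3 at 2.07 Å and O7-C1 at 1.86 Å at the transition state of the oxazol-2-yl member. The two fluorines go with C8-N3 at 2.05 Å and O7-C1 at 1.88 Å at the transition state of the 3,5-difluorophenyl member.

Distances are one measure of a bond on its way; bond orders are another. The bond orders are of Wiberg's kind, in the IAO basis, at B3LYP-D3(BJ)/def2-SVP. Of the change each new bond has to make, how much is done at the transition state, and does one bond run ahead of its partner?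

C8-N3 stands at 39% of its change in bond order at the transition state of the 3-chlorophenyl member, and O7-C1 stands at 41% of its change in bond order. At the transition state of the 3-chlorophenyl member, O7-C1 and C8-N3 are about equally far along. Turning to the chain, C8-N3 stands at 39% of its change in bond order at the transition state of the propyl member, and O7-C1 stands at 40% of its change in bond order. At the transition state of the propyl member, O7-C1 and C8-N3 are about equally far along. C8-N3 stands at 38% of its change in bond order at the transition state of the oxazol-2-yl member, and O7-C1 stands at 42% of its change in bond order. O7-C1 and C8-N3 are about equally far along at the transition state of the oxazol-2-yl member. C8-N3 stands at 38% of its change in bond order at the transition state of the 3,5-difluorophenyl member, and O7-C1 stands at 41% of its change in bond order. At the transition state of the 3,5-difluorophenyl member, O7-C1 and C8-N3 are about equally far along.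

One question remains: where on the road from nitrone and nitrile to the ring does each transition state stand? The transition state of the propyl member is early, and the transition state of the oxazol-2-yl member is early. The transition state of the 3,5-difluorophenyl member is early, and the transition state of the 3-chlorophenyl member is central.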